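`CC(C)(c1cccc(F)c1)[C:8]#[CH:6].Cl[B:9](Cl)[Cl:2]>>CC(C)(c1cccc(F)c1)/[C:8](=[CH:6]/[B:9](Cl)Cl)[Cl:2]`

`CC(C)(c1c(F)c(F)c(F)c(F)c1F)[C:8]#[CH:6].Cl[B:9](Cl)[Cl:2]>>CC(C)(c1c(F)c(F)c(F)c(F)c1F)/[C:8](=[CH:6]/[B:9](Cl)Cl)[Cl:2]`

As drawn, from left to right, either reaction is a haloboration of an alkyne, boron and the halogen adding to one side over four centres.

The 3-fluorophenyl member and the pentafluorophenyl member share their reacting atoms: in each, boron trichloride meets a terminal alkyne. The end carbon of the alkyne, C6, bears a hydrogen; its inner carbon, C8, is bonded to a quaternary carbon that carries two methyl groups and a benzene ring. Boron atom B9 holds three chlorine atoms, among them Cl2. Two bonds form in both reactions, C6-B9 and C8-Cl2, and one breaks, B9-Cl2. The atoms C6, C8, Cl2 and B9 are the four centres of the addition. C6-C8 is a triple bond in the alkyne and a double bond in the product. The one group that is changed is the ring on the quaternary carbon: the 3-fluorophenyl member has a single fluorine at a meta position of that ring, and the pentafluorophenyl member has fluorine on all five free ring positions. The ring stands not on a reacting atom but on a neighbour of one: the quaternary carbon lies between it and C8. Each product is an alkene with a dichloroboryl group on C6 and the chlorine Cl2 on C8. C6 keeps its hydrogen, C8 keeps its quaternary carbon, and as drawn B9 and Cl2 stand on the same side of the double bond.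

Either member's barrier starts from the separated molecules; no structure is optimised anew for the other kind of energy: geometries and harmonic frequencies are those of B3LYP-D3(BJ)/def2-SVP; at 1.0 kcal/mol or less a gap counts as too close to call; all barriers here come from one level, B3LYP-D3(BJ)/def2-SVP, in the gas phase; zero-point-corrected means that the zero-point energy of the harmonic vibrations is added to the electronic energy.

The 3-fluorophenyl member's barrier stands at 5.5 kcal/mol and the pentafluorophenyl member's at 6.6 kcal/mol in electronic energy: the 3-fluorophenyl member has the lower barrier, by 1.1 kcal/mol.

In the zero-point-corrected energy one finds a barrier of 6.0 kcal/mol for the 3-fluorophenyl member and of 6.9 kcal/mol for the pentafluorophenyl member: the two lie 0.9 kcal/mol apart, too close to call.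

Between electronic energy and the zero-point-corrected energy the two barriers move by +0.5 kcal/mol (the 3-fluorophenyl member) and +0.3 kcal/mol (the pentafluorophenyl member); with its sign, as the pentafluorophenyl member's barrier less the 3-fluorophenyl member's, the gap reads +1.1 kcal/mol and then +0.9 kcal/mol: a move of 0.2 kcal/mol.

For the 52 pairs counted in this class, which 61 reactions make up, barriers move by 0.5 kcal/mol in the median, gaps by 0.1 kcal/mol, each taken without its sign; in eight of ten pairs the gap moves by 0.3 kcal/mol at most; the order that is called in electronic energy, in 36 pairs, stands in the zero-point-corrected energy in 34, is turned round in none and is too close to call in 2; this pair is among those counted.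

Should a further pair of this class come up, the gap in electronic energy stands for the gap in the zero-point-corrected energy, give or take 0.3 kcal/mol in eight cases of ten; a barrier by itself moves by 0.5 kcal/mol in the median, at least twice as far as a gap (0.1 kcal/mol); these numbers leave aside how near the harmonic treatment comes to the truth.

For this pair the gap's move is 0.2 kcal/mol: within the 0.3 kcal/mol that covers eight cases of ten; and the order that is called in electronic energy cannot be called in the zero-point-corrected energy.

How often such an estimate holds was counted on some computed cases of the class; for further cases it may hold less often.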